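I begin with the groups on the reacting atoms in `CO/[CH:2]=[CH:1]/[CH:4]=[CH2:6].O=[N+]([O-])[C:8]1=[CH:3]CCC1>>CO[C@@H:2]1[CH:1]=[CH:4][CH2:6][C@@H:3]2CCC[C@:8]12[N+](=O)[O-]`. C2 carries a methoxy group. It stands at one end of a chain that runs C2, C1, C4, C6, with double bonds C2-C1 and C4-C6. C6 is a methylene end. In the other molecule, C8 carries a nitro group. C8 is double-bonded to C3, and C3 carries one hydrogen. Three further carbons link C3 back to C8, which makes a five-membered ring.

Now I compare the two sides. C6-C3 forms. C2-C8 forms. C2-C1 drops to a single bond, and so do C4-C6 and C3-C8. C4-C1 rises to a double bond. The product holds a six-membered ring of C2, C1, C4, C6, C3 and C8, fused to the five-membered ring along C3-C8. The methoxy group stays on C2, and the nitro group stays on C8.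

As drawn, from left to right, this step is a Diels-Alder reaction. The ring that holds the reacting double bond sits under the diene's two inner atoms, and the group on that ring's reacting carbon points away from them.

I fix the ground next. The saddle point and the minima on both sides were optimised at B3LYP-D3(BJ)/def2-SVP in gas phase. Every other level here is a single point on those geometries. So what is open? How high is the barrier at each level? How far apart do the levels put it? Energies are given in electronic energy at B3LYP-D3(BJ)/def2-SVP in the gas phase and a barrier is counted from the separated molecules, unless something else is named.

I take the shifts before the barriers. First I change the basis set alone. With B3LYP-D3(BJ)/def2-SVP as the reference, B3LYP-D3(BJ)/def2-TZVP//B3LYP-D3(BJ)/def2-SVP gives a barrier, counted from the separated molecules, that is 5.7 kcal/mol higher, in electronic energy in the gas phase. Then I change the functional as well. With B3LYP-D3(BJ)/def2-SVP as the reference, ωB97X-D/6-311+G(d,p)//B3LYP-D3(BJ)/def2-SVP gives a barrier, counted from the separated molecules, that is 7.2 kcal/mol higher, in electronic energy in the gas phase.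

Now the barriers themselves, level by level. On the geometries optimised at B3LYP-D3(BJ)/def2-SVP, the saddle point's and those of the minima on both sides, the barrier in electronic energy above the separated molecules in the gas phase comes to 3.2 kcal/mol at B3LYP-D3(BJ)/def2-SVP, 8.9 kcal/mol at B3LYP-D3(BJ)/def2-TZVP and 10.4 kcal/mol at ωB97X-D/6-311+G(d,p).

That leaves the two ends of the step. What separates the relaxed reactants from the relaxed product at each level? The geometry's own level yields a -41.0 kcal/mol reaction energy between the separate, relaxed molecules of the two sides, in electronic energy at B3LYP-D3(BJ)/def2-SVP in the gas phase. The single point with the same name and the other basis set brings a -31.7 kcal/mol reaction energy between the separate, relaxed molecules of the two sides, in electronic energy at B3LYP-D3(BJ)/def2-TZVP//B3LYP-D3(BJ)/def2-SVP in the gas phase. The remaining single point brings a -43.6 kcal/mol reaction energy between the separate, relaxed molecules of the two sides, in electronic energy at ωB97X-D/6-311+G(d,p)//B3LYP-D3(BJ)/def2-SVP in the gas phase.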